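Both reactions join the same bromoketene, `O=[C:7]=[CH:3]Br`, to an aromatic aldehyde, and each drawn product is a four-membered lactone, such as `O=[C:7]1[O:8][C@H:4](c2cccc(C(F)(F)F)c2)[C@H:3]1Br` in the trifluoromethyl case. The aldehydes are `[O:8]=[CH:4]c1cccc(C(F)(F)F)c1` and `[O:8]=[CH:4]c1ccccc1Cl`. Bromine sits on C3, and the ketene oxygen sits on C7. The new bonds are C3-C4 and C7-O8, while C3-C7 and C4-O8 each drop to a single bond.

The one change is the group on C4, an atom that takes on a new bond to C3: 3-(trifluoromethyl)phenyl in one member, 2-chlorophenyl in the other. The aryl ring therefore stands directly on a reacting atom, while the varied substituent stands on that ring. The chlorine occupies the ring carbon next to the one bearing C4, and the trifluoromethyl group lies one ring carbon beyond that position.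

The forecaster reasoned that the attack of O8 on C7 would be the decisive interaction, and that a more nucleophilic carbonyl oxygen would give a lower barrier. It reasoned that the trifluoromethyl group would drain the ring inductively with no compensating donation. The chloro group was thought to withdraw as well but to feed lone pair density back into the ring, so its net effect on the carbonyl should be milder. The forecaster judged that twisting of the ring by the ortho chlorine would carry only a small penalty. It expected the chloro aldehyde to have the lower barrier, and it guessed a definite gap between the two.

Barriers are counted from the separated molecules; unless something else is named they are given in electronic energy, in the gas phase, at ωB97M-V/def2-TZVP//B3LYP-D3(BJ)/def2-SVP. On the direction of the effect, the blind forecast that the 2-chlorophenyl member would have the lower barrier holds: the barrier in electronic energy above the separated molecules at ωB97M-V/def2-TZVP//B3LYP-D3(BJ)/def2-SVP in the gas phase for the 3-(trifluoromethyl)phenyl member, 18.2 kcal/mol, is higher than that for the 2-chlorophenyl member, 16.8 kcal/mol. The blind forecast of 1.5 kcal/mol for the gap by which the 2-chlorophenyl member would lie below the other, both barriers taken in electronic energy above the separated molecules at ωB97M-V/def2-TZVP//B3LYP-D3(BJ)/def2-SVP in the gas phase, came out 0.1 kcal/mol too large, which counts as a hit. In the calculation, the barrier in electronic energy above the separated molecules at ωB97M-V/def2-TZVP//B3LYP-D3(BJ)/def2-SVP in the gas phase of the 2-chlorophenyl member lies 1.4 kcal/mol below that of the 3-(trifluoromethyl)phenyl member.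

How far have the forming bonds come at the two transition states, and how long are they? The bond orders are of Wiberg's kind, in the IAO basis, at B3LYP-D3(BJ)/def2-SVP. The bonds to ask about are C3-C4, at the carbon that bears the varied group, and C7-O8, at the oxygen of the same carbonyl. The two members are about the same in the C3-C4 distance, the C7-O8 distance, the mean share of their change in bond order that the two forming bonds have made and the synchronicity, all at the transition state. Within the trifluoromethyl member, at the transition state of the 3-(trifluoromethyl)phenyl member, C3-C4 is less advanced than C7-O8. The other member gives the parallel statement: C7-O8 is further along than C3-C4 at the transition state of the 2-chlorophenyl member. As for the position along the path, the transition state is early in both members.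

The step ends at the lactone, and for its overall energy the reaction energy in electronic energy between the separate, relaxed molecules of the two sides at ωB97M-V/def2-TZVP//B3LYP-D3(BJ)/def2-SVP in the gas phase for the 3-(trifluoromethyl)phenyl member, -33.3 kcal/mol, is higher than that for the 2-chlorophenyl member, -35.7 kcal/mol. For the energies from the geometry step itself, the barrier in electronic energy above the separated molecules at B3LYP-D3(BJ)/def2-SVP in the gas phase for the 3-(trifluoromethyl)phenyl member, 11.5 kcal/mol, is higher than that for the 2-chlorophenyl member, 10.1 kcal/mol.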